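How high is the barrier of this step, and which number should I call the barrier?

Let us look at which groups sit on the reacting atoms in `c1cc(/[CH:2]=[CH:5]\[CH2:6][O:8][C:3]#[N:9])co1>>c1cc([C@@H:2]([N:9]=[C:3]=[O:8])[CH:5]=[CH2:6])co1`. A furan ring sits on C2, and C2 shares a double bond with C5. C6 is a methylene carbon at the other end of the alkene. It carries O8, and O8 carries the cyano group of C3 and N9.

The step drawn here, read from left to right, is a [3,3]-sigmatropic rearrangement of an allylic cyanate or thiocyanate to an isocyanate or isothiocyanate.

As drawn, N9-C2 forms and O8-C6 breaks, while C5-C2 drops to a single bond, C3-N9 drops to a double bond, and C6-C5 and C3-O8 rise to double bonds. The reacting atoms form a ring of six atoms at the transition state.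

What would one expect from these structures alone? The forecaster reasoned that C2 would carry some positive character at the transition state and that the furan ring would stabilize it. The barrier should then sit below that of an allyl cyanate without the ring. It reasoned that the stability of the isocyanate would keep the transition state close to the reactant and the barrier down. For the overall change, the forecaster expected a strongly downhill shift from cyanate to isocyanate. It reasoned that the alkene would give up its conjugation with the furan ring and that this should cost a part of that gain.

Now let us put numbers on the step. Unless the sentence names something else, read every energy as electronic energy at ωB97M-V/def2-TZVP on geometries from B3LYP-D3(BJ)/def2-SVP in the gas phase and every barrier as measured from the reactant at its lowest located minimum.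

In bare electronic energy, the saddle point stands at a barrier of 19.4 kcal/mol above the reactant at its lowest located minimum, in electronic energy at ωB97M-V/def2-TZVP//B3LYP-D3(BJ)/def2-SVP in the gas phase.

The blind forecast of 21.0 kcal/mol for the barrier in electronic energy above the reactant at its lowest located minimum at ωB97M-V/def2-TZVP//B3LYP-D3(BJ)/def2-SVP in the gas phase came out 1.6 kcal/mol too high, which counts as a hit.

That is one kind of energy, and we can go through the others in turn. With zero-point energy, the calculation has a barrier of 17.9 kcal/mol above the reactant at its lowest located minimum, in electronic energy with zero-point energy at ωB97M-V/def2-TZVP//B3LYP-D3(BJ)/def2-SVP in the gas phase. Enthalpy brings a barrier of 17.7 kcal/mol above the reactant at its lowest located minimum, in enthalpy at ωB97M-V/def2-TZVP//B3LYP-D3(BJ)/def2-SVP in the gas phase. Next comes free energy, with a barrier of 18.2 kcal/mol above the reactant at its lowest located minimum, in free energy (harmonic, 1 atm) at ωB97M-V/def2-TZVP//B3LYP-D3(BJ)/def2-SVP in the gas phase. The other standard state gives a barrier of 18.2 kcal/mol above the reactant at its lowest located minimum, in free energy (harmonic, 1 M) at ωB97M-V/def2-TZVP//B3LYP-D3(BJ)/def2-SVP in the gas phase.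

The treatment of low modes after Grimme places the entropy of each vibration between that of a harmonic oscillator and that of a free rotor, the softer the vibration the closer to the rotor, while zero-point energy and enthalpy stay harmonic. Treated this way, the step shows a barrier of 18.1 kcal/mol above the reactant at its lowest located minimum, in free energy (low modes after Grimme, 1 atm) at ωB97M-V/def2-TZVP//B3LYP-D3(BJ)/def2-SVP in the gas phase. The matching figure for the other standard state is a barrier of 18.1 kcal/mol above the reactant at its lowest located minimum, in free energy (low modes after Grimme, 1 M) at ωB97M-V/def2-TZVP//B3LYP-D3(BJ)/def2-SVP in the gas phase.

Your remaining question is where the count starts. The minimum at the reactant end of the path is a starting point of its own, and from there the calculation has a barrier of 18.2 kcal/mol above the minimum at the reactant end of the path, in electronic energy at ωB97M-V/def2-TZVP//B3LYP-D3(BJ)/def2-SVP in the gas phase.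

Finally, where does the step lead? The step has a reaction energy of -24.6 kcal/mol between the reactant and the product, each at its lowest located minimum, in electronic energy at ωB97M-V/def2-TZVP//B3LYP-D3(BJ)/def2-SVP in the gas phase.

The blind forecast of -23.0 kcal/mol for the reaction energy in electronic energy between the reactant and the product, each at its lowest located minimum at ωB97M-V/def2-TZVP//B3LYP-D3(BJ)/def2-SVP in the gas phase came out 1.6 kcal/mol too high, which counts as a hit.

The path has a reaction energy of -25.7 kcal/mol between the minima at the two ends of the path, in electronic energy at ωB97M-V/def2-TZVP//B3LYP-D3(BJ)/def2-SVP in the gas phase.

The same two minima show a reaction energy of -27.6 kcal/mol between the minima at the two ends of the path, in electronic energy at B3LYP-D3(BJ)/def2-SVP in the gas phase.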